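The two reacting ring carbons of `F[C:6]1=[CH:2][CH2:9][CH2:7][CH:10]=[CH:3]1`, C9 and C7, are adjacent methylene groups, and each carries one of the hydrogens that leave the ring: H9 on C9 and H7 on C7. The only substituent on this six-membered ring is a fluorine on C6, a doubly bonded carbon that is separated from C9 by C2 alone. C6 and C2 share one ring double bond, C3 and C10 share the other, and the single bond C3-C6 joins the two, so the double bonds are conjugated. C2 is bonded to C9, and C10 is bonded to C7. C2, C3 and C10 each bear one hydrogen, and these hydrogens stay in place. The other partner is ethene, `[CH2:1]=[CH2:5]`, with no substituent at C1 or C5: each of these carbons bears two hydrogens. With all labels, the step is `F[C:6]1=[CH:2][CH2:9][CH2:7][CH:10]=[CH:3]1.[CH2:1]=[CH2:5]>>F[c:6]1[cH:2][cH:9][cH:7][cH:10][cH:3]1.[CH3:1][CH3:5]`. As drawn, from left to right, this step is a transfer of two hydrogens from a dihydroarene to an alkene, drawn as one step.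

Two bonds form, H9-C1 and H7-C5, and two break, H9-C9 and C7-H7. H9 passes from C9 to C1, and H7 passes from C7 to C5. In the same step, C1-C5 drops to a single bond. In the ring, C9-C7, C9-C2, C7-C10 and C3-C6, all drawn single in the reactant, gain double-bond character, while C6-C2 and C10-C3, drawn double, become bonds of a benzene ring. The products are fluorobenzene, `F[c:6]1[cH:2][cH:9][cH:7][cH:10][cH:3]1`, in which C9 and C7 each bear one hydrogen, and ethane, `[CH3:1][CH3:5]`, in which C1 and C5 each bear three.

Counted from the separated molecules: electronic energies, gas phase, geometries from B3LYP-D3(BJ)/def2-SVP throughout. This step's barrier is 23.1 kcal/mol at B3LYP-D3(BJ)/def2-SVP and 34.3 kcal/mol at ωB97M-V/def2-TZVP: it moves by +11.2 kcal/mol. Its class, 33 steps computed alike, has a median of +11.4 kcal/mol for that change, with eight of ten from +10.8 kcal/mol to +11.9 kcal/mol: this step lies inside that span. The barrier at B3LYP-D3(BJ)/def2-SVP with the class's median added came within 0.6 kcal/mol of the barrier at ωB97M-V/def2-TZVP in eight of ten or more of these steps: allow for as much on a next step of the class. For this step too the sum came within the allowance: 34.5 kcal/mol, 0.2 kcal/mol from its barrier at ωB97M-V/def2-TZVP; without the median added the miss is 11.2 kcal/mol; this step is one of the 33 steps counted.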